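The question: how high is the barrier of this step at each of several levels of theory, when all of them use one set of optimised geometries?

In `CC[C:7]([CH:5]=[CH2:4])=[CH2:8].CO/[CH:3]=[CH:1]/C#N>>CC[C:7]1=[CH:5][CH2:4][C@@H:3](OC)[C@H:1](C#N)[CH2:8]1`, the ethyl group sits on C7, next to the methylene end C8, while C4, the other methylene end, is joined to C5, which carries only hydrogen. On the other partner, the methoxy group sits on C3 and the cyano group on C1. Two bonds must form, C4-C3 and C8-C1, and a six-membered ring closes. C5-C7 rises to a double bond, while C4-C5, C7-C8 and C3-C1 each drop to a single bond. The step drawn here, read from left to right, is a Diels-Alder reaction.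

The saddle point and the minima on both sides were optimised at B3LYP-D3(BJ)/def2-SVP in gas phase, and every other level is a single point on those geometries. At the saddle point the reacting atoms form a ring of six atoms, endo, with the cyano group as the reference group. What does going to each other level do to the barrier? How high is the barrier at each level? And what is the reaction energy at each?

Here the level is B3LYP-D3(BJ)/def2-SVP in the gas phase, energies are told in electronic energy and a barrier is measured from the separated molecules, save where something else is named. The first shift lies inside the geometry's own level: at B3LYP-D3(BJ)/def2-SVP, in electronic energy, the D3(BJ) dispersion term lowers the barrier, counted from the separated molecules, by 10.3 kcal/mol. Next, in electronic energy in the gas phase, the change from B3LYP-D3(BJ)/def2-SVP to B3LYP/6-31G(d)//B3LYP-D3(BJ)/def2-SVP raises the barrier, counted from the separated molecules, by 9.4 kcal/mol. Another single point answers the same question: in electronic energy in the gas phase, the change from B3LYP-D3(BJ)/def2-SVP to M06-2X/6-311+G(d,p)//B3LYP-D3(BJ)/def2-SVP raises the barrier, counted from the separated molecules, by 3.9 kcal/mol. A final single point completes the set: in electronic energy in the gas phase, the change from B3LYP-D3(BJ)/def2-SVP to ωB97M-V/def2-TZVP//B3LYP-D3(BJ)/def2-SVP raises the barrier, counted from the separated molecules, by 6.5 kcal/mol.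

Now the barriers themselves, level by level. The geometry's own level yields a barrier of 20.5 kcal/mol at B3LYP-D3(BJ)/def2-SVP in the gas phase, in electronic energy, above the separated molecules. The first single point brings a barrier of 30.8 kcal/mol at B3LYP/def2-SVP//B3LYP-D3(BJ)/def2-SVP in the gas phase, in electronic energy, above the separated molecules. Next stands a barrier of 29.9 kcal/mol at B3LYP/6-31G(d)//B3LYP-D3(BJ)/def2-SVP in the gas phase, in electronic energy, above the separated molecules. The step then shows a barrier of 24.4 kcal/mol at M06-2X/6-311+G(d,p)//B3LYP-D3(BJ)/def2-SVP in the gas phase, in electronic energy, above the separated molecules. The set closes with a barrier of 27.0 kcal/mol at ωB97M-V/def2-TZVP//B3LYP-D3(BJ)/def2-SVP in the gas phase, in electronic energy, above the separated molecules.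

The reaction energies remain, taken in the same order. The geometry's own level yields a -39.4 kcal/mol reaction energy at B3LYP-D3(BJ)/def2-SVP in the gas phase, in electronic energy, between the separate, relaxed molecules of the two sides. The first single point brings a -31.0 kcal/mol reaction energy at B3LYP/def2-SVP//B3LYP-D3(BJ)/def2-SVP in the gas phase, in electronic energy, between the separate, relaxed molecules of the two sides. Next stands a -31.5 kcal/mol reaction energy at B3LYP/6-31G(d)//B3LYP-D3(BJ)/def2-SVP in the gas phase, in electronic energy, between the separate, relaxed molecules of the two sides. The step then shows a -41.5 kcal/mol reaction energy at M06-2X/6-311+G(d,p)//B3LYP-D3(BJ)/def2-SVP in the gas phase, in electronic energy, between the separate, relaxed molecules of the two sides. The set closes with a -41.8 kcal/mol reaction energy at ωB97M-V/def2-TZVP//B3LYP-D3(BJ)/def2-SVP in the gas phase, in electronic energy, between the separate, relaxed molecules of the two sides.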